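What sits on the reacting atoms? The drawing settles that: `o1[cH:2][cH:6][cH:4][cH:3]1.c1ccc(/[CH:1]=[N:9]/c2ncco2)cc1>>c1ccc([C@H:1]2[C@@H:2]3O[C@@H:3]([CH:4]=[CH:6]3)[N:9]2c2ncco2)cc1`. C1 bears a phenyl group and is double-bonded to N9, and N9 bears an oxazole ring through the carbon between that ring's oxygen and nitrogen. In furan, C2 and C3 are the two carbons next to the oxygen, and C6 and C4 are the carbons between them. Two bonds form: C2-C1 and C3-N9. C6-C4 rises to a double bond, while C2-C6, C4-C3 and C1-N9 drop to single bonds. The ring oxygen ends as a bridge.

The step drawn here, read from left to right, is a hetero-Diels-Alder reaction of a diene with a heterodienophile.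

How high should the climb be from these structures alone? The forecaster reasoned that furan would give up the stabilisation of its ring as the diene. The forecaster argued that the imine would also sacrifice its conjugation with both substituents. The forecaster judged that the electron-poor ring on N9 would ease the interaction at the transition state. The forecaster assumed that the gas phase would offer no polar solvent to help. The forecaster expected the reaction to run downhill in electronic energy, since the new bonds should outweigh those losses.

A barrier means nothing until its convention is stated. The setting, unless another is named: electronic energy, ωB97M-V/def2-TZVP//B3LYP-D3(BJ)/def2-SVP, the gas phase, with a barrier measured from the separated molecules. The calculation finds a 24.9 kcal/mol barrier at ωB97M-V/def2-TZVP//B3LYP-D3(BJ)/def2-SVP in the gas phase, in electronic energy, above the separated molecules. As for the climb, the blind forecast of 30.0 kcal/mol for the barrier in electronic energy above the separated molecules at ωB97M-V/def2-TZVP//B3LYP-D3(BJ)/def2-SVP in the gas phase came out 5.1 kcal/mol too high.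

Which kind of energy does a chemist need, then? With zero-point energy included, the saddle point stands at a 26.0 kcal/mol barrier at ωB97M-V/def2-TZVP//B3LYP-D3(BJ)/def2-SVP in the gas phase, in electronic energy with zero-point energy, above the separated molecules. Enthalpy brings a 25.3 kcal/mol barrier at ωB97M-V/def2-TZVP//B3LYP-D3(BJ)/def2-SVP in the gas phase, in enthalpy, above the separated molecules. Free energy comes to a 39.0 kcal/mol barrier at ωB97M-V/def2-TZVP//B3LYP-D3(BJ)/def2-SVP in the gas phase, in free energy (harmonic, 1 atm), above the separated molecules. Treating the low modes separately brings a 39.5 kcal/mol barrier at ωB97M-V/def2-TZVP//B3LYP-D3(BJ)/def2-SVP in the gas phase, in free energy (low modes after Grimme, 1 atm), above the separated molecules.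

The standard state says at which pressure or concentration each species is counted, and a free energy for dissolved molecules refers to a fixed concentration and to no fixed gas pressure. On that count, the harmonic treatment has a 37.1 kcal/mol barrier at ωB97M-V/def2-TZVP//B3LYP-D3(BJ)/def2-SVP in the gas phase, in free energy (harmonic, 1 M), above the separated molecules. The low-mode treatment has a 37.6 kcal/mol barrier at ωB97M-V/def2-TZVP//B3LYP-D3(BJ)/def2-SVP in the gas phase, in free energy (low modes after Grimme, 1 M), above the separated molecules.

What does the choice of method do to the electronic barrier? One set of structures, the saddle point and the minima on both sides as optimised at B3LYP-D3(BJ)/def2-SVP, gives a barrier in electronic energy above the separated molecules in the gas phase of 24.5 kcal/mol at B3LYP-D3(BJ)/def2-SVP, 24.6 kcal/mol at M06-2X/6-311+G(d,p), 27.1 kcal/mol at M06-2X/def2-TZVP, 24.3 kcal/mol at ωB97X-D/def2-SVP and 24.9 kcal/mol at ωB97M-V/def2-TZVP. How far does each stand from the geometry's own level? With B3LYP-D3(BJ)/def2-SVP as the reference, M06-2X/6-311+G(d,p)//B3LYP-D3(BJ)/def2-SVP moves the barrier, counted from the separated molecules, by no more than 0.1 kcal/mol, in electronic energy in the gas phase: the two values count as about the same. With B3LYP-D3(BJ)/def2-SVP as the reference, M06-2X/def2-TZVP//B3LYP-D3(BJ)/def2-SVP gives a barrier, counted from the separated molecules, that is 2.6 kcal/mol higher, in electronic energy in the gas phase. With B3LYP-D3(BJ)/def2-SVP as the reference, ωB97X-D/def2-SVP//B3LYP-D3(BJ)/def2-SVP moves the barrier, counted from the separated molecules, by no more than 0.2 kcal/mol, in electronic energy in the gas phase: the two values count as about the same.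

And a solvent continuum? Going from the gas phase to a conductor-like polarizable continuum model of toluene at B3LYP-D3(BJ)/def2-SVP, in electronic energy, moves the barrier, counted from the separated molecules, by 0.1 kcal/mol: the two values count as about the same, and going from the gas phase to the SMD (solvation model based on density) continuum model of toluene at B3LYP-D3(BJ)/def2-SVP, in electronic energy, moves the barrier, counted from the separated molecules, by 0.4 kcal/mol: the two values count as about the same. Likewise, going from the gas phase to a conductor-like polarizable continuum model of acetonitrile at B3LYP-D3(BJ)/def2-SVP, in electronic energy, moves the barrier, counted from the separated molecules, by 0.2 kcal/mol: the two values count as about the same, and going from the gas phase to the SMD (solvation model based on density) continuum model of acetonitrile at B3LYP-D3(BJ)/def2-SVP, in electronic energy, moves the barrier, counted from the separated molecules, by 0.6 kcal/mol: the two values count as about the same.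

Where does the step lead? The step has a reaction energy of -3.1 kcal/mol at ωB97M-V/def2-TZVP//B3LYP-D3(BJ)/def2-SVP in the gas phase, in electronic energy, between the separate, relaxed molecules of the two sides. The blind forecast of -6.0 kcal/mol for the reaction energy in electronic energy between the separate, relaxed molecules of the two sides at ωB97M-V/def2-TZVP//B3LYP-D3(BJ)/def2-SVP in the gas phase came out 2.9 kcal/mol too low. The path has a reaction energy of 1.3 kcal/mol at ωB97M-V/def2-TZVP//B3LYP-D3(BJ)/def2-SVP in the gas phase, in electronic energy, between the minima at the two ends of the path. It also has a reaction energy of 9.2 kcal/mol at B3LYP-D3(BJ)/def2-SVP in the gas phase, in electronic energy, between the minima at the two ends of the path.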